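`FC(F)(F)[C:5](=[NH:8])[O:1][CH2:6]/[CH:3]=[CH:9]/C1CC1`

Take the bond to be made, N8-C9, and the bond to be broken, O1-C6, and find both in the reaction as drawn: `FC(F)(F)[C:5](=[NH:8])[O:1][CH2:6]/[CH:3]=[CH:9]/C1CC1>>FC(F)(F)[C:5]([NH:8][C@@H:9](C1CC1)[CH:3]=[CH2:6])=[O:1]`. The step drawn here, read from left to right, is a [3,3]-sigmatropic rearrangement of an allylic imidate to an amide (the Overman type). What is the reactant? You have a single molecule, `[NH:8]=[C:5]([O:1][CH2:6]/[CH:3]=[CH:9]/C1CC1)C(F)(F)F`, and C5 is a good place to start reading it. C5 carries the trifluoromethyl group, a double bond to N8 and a single bond to O1. N8 carries one hydrogen. O1 leads on to the methylene carbon C6, C6 is joined to C3, and C3 is double-bonded to C9. C3 and C9 each carry one hydrogen, and C9 also carries a cyclopropyl group, a ring of three carbons. You will see that the double bond between C3 and C9 is drawn trans. Now trace the atoms from N8 to C9, and you count a chain of six: N8, C5, O1, C6, C3, C9. Its two ends are the atoms that become bonded. Which other bonds change? There are four of them. C5-O1 rises to a double bond, and N8-C5 drops to a single bond. At the other end of the chain, C6-C3 rises to a double bond, and C3-C9 drops to a single bond. What do you hold in the end? You hold the amide `[CH2:6]=[CH:3][C@@H:9]([NH:8][C:5](=[O:1])C(F)(F)F)C1CC1`, with a carbonyl group at C5. N8 now bears C5, C9 and one hydrogen. C9 is a stereocentre, bearing N8, one hydrogen, the cyclopropyl group and a vinyl group made of C3 and C6, with C6 as its methylene end. Both barriers are electronic energies in the gas phase, counted from the reactant at its lowest located minimum, on geometries from B3LYP-D3(BJ)/def2-SVP. -2.5 kcal/mol: by so much this step's barrier moves from M06-2X/def2-TZVP, 35.2 kcal/mol, to ωB97M-V/def2-TZVP, 32.7 kcal/mol. Of its class 85 steps are computed alike: for them that move has a median of -2.1 kcal/mol, and eight of ten lie between -3.0 kcal/mol and -1.4 kcal/mol: this step lies inside that span. Add the class's median to a barrier at M06-2X/def2-TZVP: in eight of ten or more of these steps the sum lay within 0.9 kcal/mol of the barrier at ωB97M-V/def2-TZVP; on a next step of the class allow for as much. Tried on this step: 33.1 kcal/mol expected, 32.7 kcal/mol found at ωB97M-V/def2-TZVP: off by 0.4 kcal/mol, inside the allowance.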